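`C[C:2](=[O:3])[C@@H:4](c1ccncc1)[SiH3:5]>>C/[C:2]([O:3][SiH3:5])=[CH:4]\c1ccncc1`

`CC(=O)[C@@H:4]([C:2](C)=[O:3])[SiH3:5]>>CC(=O)/[CH:4]=[C:2](\C)[O:3][SiH3:5]`

Each of the two reactions drawn here, read from left to right, is a 1,3-shift of a silyl group from carbon to oxygen.

One group on C4 separates the two starting materials: the 4-pyridyl member carries a 4-pyridyl ring there, and the acetyl member carries an acetyl group. Each molecule is a methyl ketone, with C2 as the carbonyl carbon and O3 as its oxygen. C2 is joined to C4, and C4 also bears a hydrogen and the silyl group, whose silicon is Si5. The ring of the 4-pyridyl member has six atoms, one of them nitrogen, and it is attached to C4 through the carbon opposite that nitrogen. In the acetyl member, C4 stands between two acetyl groups, and the molecule is a diketone. In both reactions, Si5-O3 forms and Si5-C4 breaks, while C4-C2 rises to a double bond and C2-O3 drops to a single bond. The changed group sits directly on C4, one of the reacting atoms. The products are silyl enol ethers, with silicon on O3. C2 keeps its methyl group, and C4 keeps its hydrogen and the changed group, which now stands on the carbon-carbon double bond.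

The geometries come from the gas phase for both media; at 1.0 kcal/mol or less a gap counts as too close to call; all barriers here are electronic energies from one level, B3LYP-D3(BJ)/def2-SVP; for either member a barrier is the height above the reactant at its lowest located minimum.

In the gas phase the barrier is 26.4 kcal/mol for the 4-pyridyl member and 23.0 kcal/mol for the acetyl member: the acetyl member has the lower barrier, by 3.4 kcal/mol.

The 4-pyridyl member's barrier stands at 26.1 kcal/mol and the acetyl member's at 23.8 kcal/mol in a conductor-like polarizable continuum model of acetonitrile; the acetyl member's is the lower by 2.3 kcal/mol.

The 4-pyridyl member's barrier moves by -0.3 kcal/mol from the gas phase to the conductor-like model of acetonitrile, the acetyl member's by +0.8 kcal/mol; taken as the acetyl member's barrier less the 4-pyridyl member's, the gap is -3.4 kcal/mol in the gas phase and -2.3 kcal/mol in the conductor-like model of acetonitrile, a move of 1.1 kcal/mol.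

With 196 pairs of 185 reactions of this class counted, a barrier's move has a median size of 0.8 kcal/mol, a gap's move one of 0.5 kcal/mol, and eight of ten gaps move by no more than 0.9 kcal/mol; the order that is called in the gas phase, in 127 pairs, stands in the conductor-like model of acetonitrile in 114, is turned round in none and is too close to call in 13; the count takes in this pair too.

As for a further pair of this class, the estimate of the gap in the conductor-like model of acetonitrile is the gap in the gas phase, to within 0.9 kcal/mol in eight cases of ten; against a gap's 0.5 kcal/mol, a barrier's own median move is 0.8 kcal/mol: more, but not twice as much; none of these numbers says how accurate the continuum model is.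

This pair's gap moves by 1.1 kcal/mol, beyond the allowance of 0.9 kcal/mol; the pair's order holds: the acetyl member has the lower barrier in the gas phase and in the conductor-like model of acetonitrile.

How often such an estimate holds was counted on some computed cases of the class; for further cases it may hold less often.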